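`C[Si](C)(C)[c:9]1[cH:5][cH:1]oc(=O)[cH:4]1.Br[C:3]#[CH:6]`

What does it do to this cycloaddition if the bromine on C3 is replaced by a difluoromethyl group?

Let us start with the drawing: `C[Si](C)(C)[c:9]1[cH:5][cH:1]oc(=O)[cH:4]1.Br[C:3]#[CH:6]>>C[Si](C)(C)[C:9]1=[CH:5][C@H:1]2OC(=O)[C@@H:4]1[C:3](Br)=[CH:6]2`. In this bromo member, bromine sits directly on C3, an alkyne carbon that gains a bond to C4. In the difluoromethyl member, `[CH:6]#[C:3]C(F)F` takes the place of the bromoalkyne, and the group on C3 is the one thing that differs. The ring partner `C[Si](C)(C)[c:9]1[cH:5][cH:1]oc(=O)[cH:4]1` is the same in both. Its C4 stands next to the lactone carbonyl, its C1 next to the ring oxygen, and the silyl group sits on C9. The other alkyne carbon, C6, carries a hydrogen and gains a bond to C1.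

What might one predict from these structures alone? The forecaster reasoned that bromine on the triple bond would let the alkyne respond to the approaching ring through its polarisability. A single atom should also allow a cleaner approach to C4. The difluoromethyl group was thought to withdraw electrons at one remove from the triple bond. It would also have to turn away from the lactone as C3 nears C4. The forecaster expected the bromo member to have the lower barrier, and it guessed a figure for the gap.

The level is ωB97M-V/def2-TZVP//B3LYP-D3(BJ)/def2-SVP in the gas phase and the energies are given in electronic energy, unless something else is named; a barrier is counted from the separated molecules. As for the two barriers, the blind forecast that the bromo member would have the lower barrier does not hold: the barrier in electronic energy above the separated molecules at ωB97M-V/def2-TZVP//B3LYP-D3(BJ)/def2-SVP in the gas phase for the difluoromethyl member, 18.3 kcal/mol, is lower than that for the bromo member, 22.2 kcal/mol. The blind forecast of 1.5 kcal/mol for the gap by which the bromo member would lie below the other, both barriers taken in electronic energy above the separated molecules at ωB97M-V/def2-TZVP//B3LYP-D3(BJ)/def2-SVP in the gas phase, came out 5.4 kcal/mol too large. Going from the bromo member to the other, the barrier in electronic energy above the separated molecules at ωB97M-V/def2-TZVP//B3LYP-D3(BJ)/def2-SVP in the gas phase of the difluoromethyl member lies 3.9 kcal/mol below that of the bromo member. For a second reading of the pair, the barrier in electronic energy above the separated molecules at B3LYP-D3(BJ)/def2-SVP in the gas phase for the difluoromethyl member, 12.4 kcal/mol, is lower than that for the bromo member, 17.2 kcal/mol.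

Now let us look at the transition states. Bond orders are Wiberg bond orders in the IAO basis and charges are IAO charges, at B3LYP-D3(BJ)/def2-SVP. The transition state is early in both members. Take C4-C3, the new bond at the carbon that carries the group. C4-C3 at the transition state of the bromo member, 2.30 Å, is longer than that bond at the transition state of the difluoromethyl member, 2.26 Å. The other new bond is C1-C6, at the alkyne carbon that carries hydrogen. C1-C6 at the transition state of the difluoromethyl member, 2.21 Å, is shorter than that bond at the transition state of the bromo member, 2.25 Å. Within each member, C1-C6 at the transition state of the bromo member, 2.25 Å, is shorter than C4-C3, 2.30 Å, and C4-C3 at the transition state of the difluoromethyl member, 2.26 Å, is longer than C1-C6, 2.21 Å.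

Where does the step end? The reaction energy in electronic energy between the separate, relaxed molecules of the two sides at ωB97M-V/def2-TZVP//B3LYP-D3(BJ)/def2-SVP in the gas phase for the bromo member, -48.2 kcal/mol, and that for the difluoromethyl member, -47.5 kcal/mol, are about the same.

Back at the transition states, the charges are worth a look, beginning with the ring carbons: the two members are about the same in the charge on C4 and the charge on C1, all at the transition state. At the alkyne carbon that carries the group, the charge on C3 at the transition state of the difluoromethyl member, -0.07 e, is more positive than that at the transition state of the bromo member, -0.16 e. At its neighbour, the charge on C6 at the transition state of the difluoromethyl member, -0.18 e, is more positive than that at the transition state of the bromo member, -0.23 e.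

Does the charge on C6 go along with the barrier in this pair?

In this pair the lower barrier in electronic energy above the separated molecules at ωB97M-V/def2-TZVP//B3LYP-D3(BJ)/def2-SVP in the gas phase goes with the less negative charge on C6 at the transition state.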